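What do the two reactants share? The hydrogen member is `C[C:5](C)([NH2:6])[CH2:2][CH:8]=O` and the amino member is `C[C:5](C)([NH2:6])[CH:2](N)[CH:8]=O`. In both, C5 bears two methyl groups and the amine nitrogen N6. C2 sits between C5 and the aldehyde carbon C8.

Which bonds have to change? The drawn reaction of the hydrogen member is `C[C:5](C)([NH2:6])[CH2:2][CH:8]=O>>C[C:5](C)=[CH2:2].O=[CH:8][NH2:6]`. N6-C8 forms, C2-C8 breaks, C5-N6 breaks, and C5-C2 rises to a double bond. The products are an alkene and `[NH2:6][CH:8]=O`. At the transition state the reacting atoms C2, C5, N6 and C8 form a ring of four atoms in either case.

Where does the one change sit? It sits on C2, an atom that gives up its bond to C8 and becomes one end of the new double bond. One member has a hydrogen there and gives `C=C(C)C`. The other has an amino group there and gives `CC(C)=CN`.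

What would one expect from the structures alone? The forecaster reasoned that the lone pair of the added amino group would push electron density into the growing double bond. It reasoned that this would steady positive character at C5 and help N6 to depart. The forecaster argued that the alkene product would be stabilised by conjugation with the amino group, and that the transition state would inherit part of this. It thought the amino group would also weaken the bond from C2 to the aldehyde carbon. The forecaster judged the opposing effects at C2 to be of small weight. It therefore expected the amino member to have the lower barrier, by a clear margin.

How are the energies counted? Throughout, energies are given in electronic energy at B3LYP-D3/TZVP in the gas phase, unless something else is named, and a barrier is counted from the reactant as the data set optimised it on its own. The energies are the RGD1 data set's own, at B3LYP-D3/TZVP; the set assigned each saddle point to its reaction with a trained classifier and reports no path followed from any of them at a DFT level; bond orders and charges are ours, at B3LYP-D3(BJ)/def2-SVP on the data set's geometries.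

Which barrier is which? The blind forecast that the amino member would have the lower barrier holds: the barrier in electronic energy at B3LYP-D3/TZVP in the gas phase (above the reactant as the data set optimised it on its own) for the amino member, 46.5 kcal/mol, is lower than that for the hydrogen member, 52.3 kcal/mol. In the calculation, the barrier in electronic energy at B3LYP-D3/TZVP in the gas phase (above the reactant as the data set optimised it on its own) of the amino member lies 5.8 kcal/mol below that of the hydrogen member. On the size of that gap, the blind forecast of 4.0 kcal/mol for the gap by which the amino member would lie below the other, both barriers taken in electronic energy at B3LYP-D3/TZVP in the gas phase (above the reactant as the data set optimised it on its own), came out 1.8 kcal/mol too small, which counts as a hit.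

How far has each bond come at the saddle point? A word on the measure: the bond orders are of Wiberg's kind, in the IAO basis, at B3LYP-D3(BJ)/def2-SVP on the data set's geometries. The bond at the changed atom is C2-C8. For the one member, at the transition state of the hydrogen member, C2-C8 is less advanced than N6-C8, and at the transition state of the hydrogen member, C2-C8 is less advanced than C5-N6. For the other, at the transition state of the amino member, N6-C8 is further along than C2-C8, and C5-N6 is further along than C2-C8 at the transition state of the amino member.

How do the two saddle points compare, bond by bond? The optimised structures show that the two members are about the same in the N6-C8 distance, the C2-C8 distance, the C5-N6 distance, the share of its change in bond order that N6-C8 has made, the share of its change in bond order that C2-C8 has made and the share of its change in bond order that C5-N6 has made, all at the transition state. As to position, the transition state is central in both members.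

What of the two sides of the step? Between reactant and products, the reaction energy in electronic energy at B3LYP-D3/TZVP in the gas phase (between the molecules of the two sides, each as the data set optimised it on its own) for the hydrogen member, 0.5 kcal/mol, is higher than that for the amino member, -3.6 kcal/mol.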